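Which bonds have to be made and broken when `CC[C@@H:6](CC(=O)OC)[C:2](=O)[N:4]=[N+:3]=[N-:1]>>CC[C@@H:6](CC(=O)OC)[N:4]=[C:2]=O.[N:3]#[N:1]` runs?

Start with the list, read off the two sides. C6-N4 forms, C6-C2 breaks and N4-N3 breaks: one new bond and two lost ones. Two further bonds stay in place and change their order: C2-N4 rises to a double bond, and N3-N1 rises to a triple bond.

Now walk along the reactant. C6 carries four groups: a hydrogen, an ethyl group, a methylene arm that ends in a methyl ester, and the carbonyl carbon C2. C2 holds its oxygen and a single bond to N4, and from N4 the chain runs on through N3 to N1. That chain is an azide, drawn with a positive formal charge on N3 and a negative one on N1. So the reactant is an acyl azide, with the alkyl fragment on the acyl carbon.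

On the product side the same fragment hangs on N4. N4 is double-bonded to C2, and C2 keeps its oxygen, which makes this an isocyanate. N3 and N1 leave as a molecule of dinitrogen, and neither formal charge remains. So C6 trades C2 for the neighbouring atom N4, and in the same step N3 and N1 part from N4. C6 is a stereocentre, and both sides draw it with the same mark, N4 standing where C2 stood. The ethyl group and the ester arm appear unchanged on both sides, and no bond inside them stands on the list. One reactant gives two products, and every atom of the reactant is found again in them.

How high is the saddle point between these structures?

Each number in a solvent rests on single points at the gas-phase geometries, in electronic energy at B3LYP-D3(BJ)/def2-SVP, and is set against the gas phase; the barrier is counted from the minimum at the reactant end of the path; up to 0.5 kcal/mol counts as about the same.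

The calculation finds a barrier of 34.2 kcal/mol in the gas phase.

The conductor-like model lowers the barrier by 1.1 kcal/mol in acetonitrile and lowers it by 0.7 kcal/mol in toluene.

SMD lowers the barrier by 0.5 kcal/mol in acetonitrile and lowers it by 0.2 kcal/mol in toluene: both count as about the same as in the gas phase.

Between the conductor-like model and SMD the barrier differs most for acetonitrile: by 0.6 kcal/mol, SMD's being the higher.

By charge is meant the IAO charge.

The labelled atoms are C6, which bears the ethyl group and the ester arm, the carbonyl carbon C2, and the three azide nitrogens N4, N3 and N1; at them C6-N4 forms, C6-C2 and N4-N3 break, C2-N4 rises to a double bond and N3-N1 rises to a triple bond.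

The labelled atoms bear 0.44 e less charge, whatever its sign, at the transition state than at the reactant end of the path.

Take 100 steps computed alike whose labelled atoms bear over 0.10 e less charge, signs aside, at the transition state: acetonitrile in the conductor-like model lowers the barrier in 31 of them, leaves it about the same in 36 and raises it in 33; this step is among the 31 with the lower barrier; in SMD acetonitrile leaves this step's barrier about the same. With the geometries unchanged, a better level, ωB97M-V/def2-TZVP, gives this step a gas-phase barrier of 26.0 kcal/mol.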